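I keep seeing different numbers quoted for the barrier of one step: which of them is the barrier?

Let us take a real step and begin with its structures: `C[C:6]1(C)[CH2:1][N:8](c2cccc([N+](=O)[O-])c2)[C:4]1=O>>C[C:6](C)=[CH2:1].O=[N+]([O-])c1cccc([N:8]=[C:4]=O)c1`. C6 carries two methyl groups and is bonded to the methylene carbon C1 and to the carbonyl carbon C4. N8 is bonded to C1 and C4, and it also carries a phenyl ring with a nitro group in the meta position. The reactant holds a four-membered ring. In the drawing, C6-C4 breaks and C1-N8 breaks, C6-C1 rises to a double bond, and N8-C4 rises to a double bond. C6 and C1 end up in `C=C(C)C`, while N8 and C4 end up in `O=C=Nc1cccc([N+](=O)[O-])c1`. The step drawn here, read from left to right, is a [2+2] cycloreversion of a beta-lactam to an alkene and an isocyanate.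

Now your question divides into three. How high does the saddle point lie above the reactant? What happens to that height when we change the kind of energy? What happens when we keep the geometries and change the level of theory?

From here on, energies are given in electronic energy at ωB97M-V/def2-TZVP//B3LYP-D3(BJ)/def2-SVP in the gas phase and a barrier is counted from the reactant at its lowest located minimum, unless something else is named. For this saddle point, the calculation gives a barrier of 59.7 kcal/mol above the reactant at its lowest located minimum, in electronic energy at ωB97M-V/def2-TZVP//B3LYP-D3(BJ)/def2-SVP in the gas phase.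

Let us walk through the kinds of energy, one at a time. With zero-point energy included, the step has a barrier of 56.5 kcal/mol above the reactant at its lowest located minimum, in electronic energy with zero-point energy at ωB97M-V/def2-TZVP//B3LYP-D3(BJ)/def2-SVP in the gas phase. Enthalpy gives a barrier of 56.9 kcal/mol above the reactant at its lowest located minimum, in enthalpy at ωB97M-V/def2-TZVP//B3LYP-D3(BJ)/def2-SVP in the gas phase. Free energy, the next kind, gives a barrier of 55.5 kcal/mol above the reactant at its lowest located minimum, in free energy (harmonic, 1 atm) at ωB97M-V/def2-TZVP//B3LYP-D3(BJ)/def2-SVP in the gas phase. The low modes have a treatment of their own, which gives a barrier of 56.0 kcal/mol above the reactant at its lowest located minimum, in free energy (low modes after Grimme, 1 atm) at ωB97M-V/def2-TZVP//B3LYP-D3(BJ)/def2-SVP in the gas phase.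

There remains the standard state. For a dissolved species, the standard state is the fixed concentration to which its free energy is referred. On that footing the harmonic treatment has a barrier of 55.5 kcal/mol above the reactant at its lowest located minimum, in free energy (harmonic, 1 M) at ωB97M-V/def2-TZVP//B3LYP-D3(BJ)/def2-SVP in the gas phase. The treatment of low modes has a barrier of 56.0 kcal/mol above the reactant at its lowest located minimum, in free energy (low modes after Grimme, 1 M) at ωB97M-V/def2-TZVP//B3LYP-D3(BJ)/def2-SVP in the gas phase.

Next, the structures stay put and the level of theory changes. With the saddle point and the minima on both sides kept as optimised at B3LYP-D3(BJ)/def2-SVP, the barrier in electronic energy above the reactant at its lowest located minimum in the gas phase comes to 57.1 kcal/mol at B3LYP-D3(BJ)/def2-SVP, 59.3 kcal/mol at M06-2X/6-311+G(d,p), 63.5 kcal/mol at PBE0-D3(BJ)/def2-SVP, 66.2 kcal/mol at ωB97X-D/def2-SVP and 59.7 kcal/mol at ωB97M-V/def2-TZVP. Taking the levels singly, in electronic energy in the gas phase, the change from B3LYP-D3(BJ)/def2-SVP to M06-2X/6-311+G(d,p)//B3LYP-D3(BJ)/def2-SVP raises the barrier, counted from the reactant at its lowest located minimum, by 2.2 kcal/mol. Likewise, in electronic energy in the gas phase, the change from B3LYP-D3(BJ)/def2-SVP to PBE0-D3(BJ)/def2-SVP//B3LYP-D3(BJ)/def2-SVP raises the barrier, counted from the reactant at its lowest located minimum, by 6.4 kcal/mol. Finally, in electronic energy in the gas phase, the change from B3LYP-D3(BJ)/def2-SVP to ωB97X-D/def2-SVP//B3LYP-D3(BJ)/def2-SVP raises the barrier, counted from the reactant at its lowest located minimum, by 9.1 kcal/mol.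

That leaves the far end of the path, where the two products stand. The step has a reaction energy that comes to 13.3 kcal/mol between the minima at the two ends of the path, in electronic energy at B3LYP-D3(BJ)/def2-SVP in the gas phase. It also has a reaction energy that comes to 15.4 kcal/mol between the minima at the two ends of the path, in electronic energy at ωB97M-V/def2-TZVP//B3LYP-D3(BJ)/def2-SVP in the gas phase.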